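In `C[c:3]1[cH:9][cH:1]c(=O)o[cH:7]1.C1CC1[C:2]#[CH:5]>>C[C:3]1=[CH:9][C@@H:1]2C(=O)O[C@H:7]1[C:2](C1CC1)=[CH:5]2`, two bonds have to be made, C1-C5 and C7-C2. The step drawn here, read from left to right, is a Diels-Alder reaction of a 2-pyrone with an alkyne. The pyrone `C[c:3]1[cH:9][cH:1]c(=O)o[cH:7]1` is a six-membered ring of five carbons and one oxygen. Its reacting carbons C1 and C7 each bear one hydrogen; C1 is bonded to the ring carbonyl carbon, and C7 to the ring oxygen. A methyl group stands on C3. The alkyne `[CH:5]#[C:2]C1CC1` is terminal: C5 bears a hydrogen, and C2 bears a cyclopropyl group. The new bonds join this hydrogen-bearing end to the carbon next to the carbonyl, and the cyclopropyl-bearing end to the carbon next to the ring oxygen. No bond is lost in the drawing. C1-C9 and C3-C7 each drop to a single bond, C9-C3 rises to a double bond, and C5-C2 drops from a triple to a double bond. In the product `C[C:3]1=[CH:9][C@H:1]2[CH:5]=[C:2](C3CC3)[C@@H:7]1OC2=O`, C1 and C7 are bridgehead stereocentres, joined by three bridges of two atoms each: C9 and C3, C5 and C2, and the carbonyl carbon and ring oxygen of the ester group. Every barrier here is an electronic energy at B3LYP-D3(BJ)/def2-SVP; the geometries are those optimised in the gas phase, and a solvent model enters by single-point energies on them; the zero of every barrier is the separated molecules. This step's barrier is 19.7 kcal/mol in the gas phase and 21.1 kcal/mol in a conductor-like polarizable continuum model of acetonitrile; the shift with the change of medium is +1.4 kcal/mol. Across the 389 steps counted in this class, the barrier shifts by a median of +1.3 kcal/mol, in eight of ten steps by +0.4 kcal/mol to +2.2 kcal/mol; this step, itself counted, lies within that span. Turning to a further step of this class, to get the barrier in the conductor-like model of acetonitrile, add 1.3 kcal/mol to the one in the gas phase, the margin being 0.9 kcal/mol, the span's greatest distance from the median; the margin is on the shift alone, not on how true the continuum model is; more than half of the median shift is margin here (0.9 kcal/mol of 1.3 kcal/mol): the direction carries to a further step, the size much less so. Worked through for this step, 19.7 kcal/mol plus 1.3 kcal/mol equals 21.0 kcal/mol, beside 21.1 kcal/mol computed in the conductor-like model of acetonitrile; the two lie 0.1 kcal/mol apart, inside the margin; with nothing added the gap would be 1.4 kcal/mol.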